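`CC(=O)N[C@H](/C=C/c1ccccc1)C[C:2](c1ccccc1)=[O:1].[RuH2:5]<-1<-2(<-[P](CC[NH:3]2CC[P]1(C(C)C)C(C)C)(C(C)C)C(C)C)<-[C-]#[O+]`

A: Our organic partner is an aryl ketone: C2 carries O1 as its carbonyl oxygen, a phenyl ring and a side chain, and that chain bears an acetylamino group and a styryl group.

B: Where is it bound?

A: Here is the step. `CC(=O)N[C@H](/C=C/c1ccccc1)C[C:2](c1ccccc1)=[O:1].[RuH2:5]<-1<-2(<-[P](CC[NH:3]2CC[P]1(C(C)C)C(C)C)(C(C)C)C(C)C)<-[C-]#[O+]>>CC(=O)N[C@H](/C=C/c1ccccc1)C[C@@H:2](c1ccccc1)[O-:1].[RuH+:5]<-1<-2(<-[C-]#[O+])<-[P](CC[NH:3]1CC[P]2(C(C)C)C(C)C)(C(C)C)C(C)C`. At the start the two drawn molecules lie together as a single complex.

B: What sits on the metal?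

A: The ligands on Ru5 at the start include carbon monoxide and an amine pincer with two diisopropylphosphino arms. Ru5 also carries two hydrides, H5 and a second one. N3 carries H3 and joins each phosphorus arm through an ethylene bridge, and each arm closes a five-membered ring with Ru5.

B: And those marks on the ligand atoms?

A: An arrow in the drawing is a bond whose two electrons come from the ligand.

B: What happens in this step?

A: The step is a hydride transfer from ruthenium to a carbonyl carbon, which gives an ion pair. As drawn, C2-H5 forms while Ru5-H5 breaks. The second hydride stays on Ru5, along with the carbon monoxide and the pincer.

B: What did the work?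

A: The origin of structures and energies is OrbMol v2 (a neural network potential).

B: Tell me the forecast.

A: The forecaster had the drawing, the kind of step, the method and a note on the starting form, and no number. The forecaster judged that the second hydride, the phosphine arms and the amine kept the centre electron-rich despite the carbon monoxide, and that H5 left easily. It reasoned that H3 already held a hydrogen bond to O1 in the starting complex, and that this bond strengthened as charge built on O1 and served as an internal stabiliser. It expected the lost conjugation between C2 and its phenyl ring to cost a little, and it gave the amide and styryl groups only a small effect. It reasoned that an isolated ion pair was costly, yet that H3 and the vacated metal site kept the alkoxide tight, and it expected a modest uphill step with a barrier a moderate margin above that. Because the step ran uphill, it judged the saddle point somewhat late, with C2-H5 well shortened but still long and Ru5-H5 stretched.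

B: Now the calculation. What stands behind it?

A: OrbMol v2 approximates ωB97M-V/def2-TZVPD, and a small network taught at this level on like steps corrected its electronic energies.

B: How do I read the figures?

A: Gas-phase electronic energy is meant, measured from the starting form. The step runs through a saddle point 8.4 kcal/mol above the start. A single arrangement and conformer of the partners was followed, and a lower one may exist. On the barrier the forecaster offered 11.0 kcal/mol, which is 2.6 kcal/mol too high.

B: What does the saddle point look like?

A: C2-H5 is 1.65 Å at the transition state, and at the transition state Ru5-H5 is 1.81 Å. On C2-H5 at the saddle point the forecaster said 1.60 Å, which is 0.05 Å too short. For Ru5-H5 in the transition state the forecast stood at 1.83 Å, 0.02 Å too long. O1···H3 is 1.84 Å in the transition state, and at the saddle point N3-H3 stands at 1.03 Å. O1-C2 is 1.25 Å at the saddle. The angle Ru5-H5-C2 is 141° at the transition state, and at the transition state the angle N3-H3-O1 comes to 151°. Ru5-N3 stands at 2.18 Å at the saddle.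

B: What does the end hold?

A: C2 now carries O1, the former H5, the phenyl ring and the side chain, O1 is an alkoxide oxygen, and the metal fragment bears the positive charge. The step ends 3.0 kcal/mol above its start. The forecast of 6.0 kcal/mol for the end minus the start was 3.0 kcal/mol too high. At the end H3 is still on N3 and holds O1, and the two ions lie together as a pair. Though it is not drawn, at the end H5 is still held by Ru5 as well. No bond lengths are given for the start and the end, as too few were checked.

B: Any caution on those energies?

A: Zero-point energy is left out of the electronic energies, and a hydrogen moves in this step.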